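As drawn, `Br[C:3]#[N+:2][O-:6]` carries a bromine on C3, which is triply bonded to the positively charged N2, and N2 in turn bears the negatively charged O6. Its partner `O=C(c1ccco1)[CH:9]=[CH2:4]` has an unsubstituted methylene end, C4, while C9 sits next to a carbonyl group that is itself attached to a furan ring. In the product `O=C(c1ccco1)[C@H:9]1[O:6][N:2]=[C:3](Br)[CH2:4]1` C3-C4 forms and O6-C9 forms, so a ring closes in which the oxygen is joined to the carbon next to the carbonyl group. C3-N2 drops to a double bond, and C4-C9 drops to a single bond. At the saddle point the reacting atoms form a ring of five, and the carbonyl group is s-cis to the reacting C4-C9 double bond.

How high does this saddle point lie, and above what? The question has several correct answers, and a convention has to be fixed at the outset: unless something else is named, an energy here is an electronic energy at ωB97M-V/def2-TZVP on geometries from B3LYP-D3(BJ)/def2-SVP in the gas phase, and a barrier is counted from the separated molecules. Under that convention the cycloaddition shows a barrier of 6.7 kcal/mol in electronic energy above the separated molecules at ωB97M-V/def2-TZVP//B3LYP-D3(BJ)/def2-SVP in the gas phase.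

What becomes of this number when the count starts elsewhere? With the other starting point, the calculation finds a barrier of 11.7 kcal/mol in electronic energy above the complex of the two partners at ωB97M-V/def2-TZVP//B3LYP-D3(BJ)/def2-SVP in the gas phase. The distance between the two zeros is also available at the level of the geometry optimisation, where counted from the complex of the two partners the barrier in electronic energy at B3LYP-D3(BJ)/def2-SVP in the gas phase is 6.4 kcal/mol higher than counted from the separated molecules. One caution: in a basis of this size each partner borrows the other's basis functions once the two are close, which lowers the complex and the transition state by a few kcal/mol against the separated molecules (basis-set superposition).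

What does each level of theory make of identical geometries? Set side by side, the barrier in electronic energy above the separated molecules in the gas phase, always with the saddle point and the minima on both sides as optimised at B3LYP-D3(BJ)/def2-SVP, comes to 1.9 kcal/mol at B3LYP-D3(BJ)/def2-SVP, 5.7 kcal/mol at M06-2X/6-31G(d), 9.5 kcal/mol at M06-2X/def2-TZVP and 6.7 kcal/mol at ωB97M-V/def2-TZVP. The shifts against the geometry's own level can be quoted directly. For one of them, set against B3LYP-D3(BJ)/def2-SVP, M06-2X/6-31G(d)//B3LYP-D3(BJ)/def2-SVP raises the barrier, counted from the separated molecules, by 3.8 kcal/mol, both in electronic energy in the gas phase. For the other, set against B3LYP-D3(BJ)/def2-SVP, M06-2X/def2-TZVP//B3LYP-D3(BJ)/def2-SVP raises the barrier, counted from the separated molecules, by 7.5 kcal/mol, both in electronic energy in the gas phase.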